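How does the step `C/[C:7](C1CC1)=[S+:9]\[O-:2].COC(=O)[CH:5]=[CH2:3]>>COC(=O)[C@@H:5]1[O:2][S:9][C@@:7](C)(C2CC2)[CH2:3]1` run from its reactant end to its product end, where does its transition state lie, and how high is its barrier?

Start with the sulfine `C/[C:7](C1CC1)=[S+:9]\[O-:2]`. C7 carries a methyl group and a cyclopropyl group and is drawn with a double bond to S9. S9 bears a positive formal charge and is bonded to O2, which bears a negative formal charge. In the alkene `COC(=O)[CH:5]=[CH2:3]`, C5 carries the methoxycarbonyl group and one hydrogen, C3 is a methylene end, and the two are joined by a double bond. As drawn, from left to right, this step is a 1,3-dipolar cycloaddition of a sulfine (a thiocarbonyl oxide) to an alkene.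

The product `COC(=O)[C@@H:5]1[O:2][S:9][C@@:7](C)(C2CC2)[CH2:3]1` shows which bonds must change. Two bonds form: C7-C3 and O2-C5. C3-C5 drops to a single bond, and C7-S9 drops to a single bond. The new ring holds five atoms: C7, S9, O2, C5 and C3. The methyl and cyclopropyl groups stay on C7, which now has four single bonds, and the methoxycarbonyl group stays on C5, next to O2. C3 becomes the methylene link between C7 and C5, and S9 has two single bonds, to C7 and to O2. The formal charges of the drawn sulfine are gone, and the product is drawn with defined stereochemistry at C5 and C7.

Now for the path itself. The level is B3LYP-D3(BJ)/def2-SVP in the gas phase and the energies are given in electronic energy, unless something else is named; a barrier is counted from the complex of the two partners. The transition state computed for this step is the exo one. Bond orders are Wiberg bond orders in the IAO basis.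

How long are C7-C3 and O2-C5 near the start of the stretch in which the bonds change? 3% into the stretch of the path in which the bonds change, the electronic energy at B3LYP-D3(BJ)/def2-SVP in the gas phase stands at 11.0 kcal/mol above the complex of the two partners; C7-C3 is 2.68 Å long (bond order 0.06), O2-C5 is 2.63 Å long (0.05).

Where does the transition state lie? The transition state comes at 47% of the stretch of the path in which the bonds change, and judged by how far the bond changes have come, the transition state is early.

How high is the barrier? The calculation finds a barrier in electronic energy above the complex of the two partners at B3LYP-D3(BJ)/def2-SVP in the gas phase that comes to 20.8 kcal/mol. Beside it stands a barrier in electronic energy above the complex of the two partners at ωB97M-V/def2-TZVP//B3LYP-D3(BJ)/def2-SVP in the gas phase that comes to 28.5 kcal/mol.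

The path has a single stage.

Past the transition state, what lengths and bond orders do C7-C3 and O2-C5 have? 73% into the stretch of the path in which the bonds change, the electronic energy at B3LYP-D3(BJ)/def2-SVP in the gas phase stands at 9.2 kcal/mol above the complex of the two partners; C7-C3 is 1.79 Å long (bond order 0.81), O2-C5 is 1.96 Å long (0.61). The point at 73% of that stretch is not the path's end: its energy stands 32.7 kcal/mol above the minimum at the product end of the path. The calculation gives a -23.5 kcal/mol reaction energy in electronic energy between the minima at the two ends of the path at B3LYP-D3(BJ)/def2-SVP in the gas phase.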